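`OC[C@@H:4]([O:5][CH:8]=[CH2:6])[CH:3]=[CH2:7]`

Notes to self on what "the barrier" means for this step. The ring in which everything happens has six atoms: C4, O5, C8, C6, C7, C3, and at the transition state it takes the boat shape. The reactant is `OC[C@@H:4]([O:5][CH:8]=[CH2:6])[CH:3]=[CH2:7]`: an oxygen, O5, bridges the stereocentre C4 and a vinyl group, and C4 also bears a second vinyl group and the hydroxymethyl arm. The product is `OC/[CH:4]=[CH:3]\[CH2:7][CH2:6][CH:8]=[O:5]`, an aldehyde with a new alkene in the chain. Reading the two drawings against each other: C6-C7 forms between the two methylene ends, and O5-C4 breaks. C8-O5 rises to a double bond, and C4-C3 rises to a double bond. C6-C8 drops to a single bond, and C3-C7 drops to a single bond. The hydroxymethyl arm takes no part in the list of changing bonds.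

Questions to keep open. How high is the saddle point? How does the figure depend on the kind of energy quoted? And from which minimum is the count started?

Convention before any figure: energies are given in electronic energy at ωB97M-V/def2-TZVP//B3LYP-D3(BJ)/def2-SVP in the gas phase, unless something else is named, and a barrier is counted from the reactant at its lowest located minimum. For the saddle point the calculation finds a barrier of 36.3 kcal/mol in electronic energy above the reactant at its lowest located minimum at ωB97M-V/def2-TZVP//B3LYP-D3(BJ)/def2-SVP in the gas phase.

Now step through the kinds of energy, one at a time. Zero-point energy comes next: going from electronic energy to electronic energy with zero-point energy at B3LYP-D3(BJ)/def2-SVP in the gas phase lowers the barrier, counted from the reactant at its lowest located minimum, by 1.2 kcal/mol. With that correction in place the result is a barrier of 35.1 kcal/mol in electronic energy with zero-point energy above the reactant at its lowest located minimum at ωB97M-V/def2-TZVP//B3LYP-D3(BJ)/def2-SVP in the gas phase. For the thermal part, going from electronic energy to enthalpy at B3LYP-D3(BJ)/def2-SVP in the gas phase lowers the barrier, counted from the reactant at its lowest located minimum, by 1.7 kcal/mol. Computed that way, the step has a barrier of 34.6 kcal/mol in enthalpy above the reactant at its lowest located minimum at ωB97M-V/def2-TZVP//B3LYP-D3(BJ)/def2-SVP in the gas phase. The next quantity is the harmonic free energy, and it comes out as a barrier of 35.9 kcal/mol in free energy (harmonic, 1 atm) above the reactant at its lowest located minimum at ωB97M-V/def2-TZVP//B3LYP-D3(BJ)/def2-SVP in the gas phase.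

Next comes a second way of handling the soft vibrations, named after its author. The entropy of every vibration is interpolated between the value of a harmonic oscillator and the value of a free rotor, leaning toward the rotor as the vibration gets softer, while everything apart from the entropy is left harmonic. Treated like this, the saddle point stands at a barrier of 35.8 kcal/mol in free energy (low modes after Grimme, 1 atm) above the reactant at its lowest located minimum at ωB97M-V/def2-TZVP//B3LYP-D3(BJ)/def2-SVP in the gas phase. What does the standard state do? With the other standard state and the same handling of soft vibrations I get a barrier of 35.8 kcal/mol in free energy (low modes after Grimme, 1 M) above the reactant at its lowest located minimum at ωB97M-V/def2-TZVP//B3LYP-D3(BJ)/def2-SVP in the gas phase.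

Last item, the starting point of the count. Following the path back from the saddle point ends in a minimum of its own, and counting from there yields a barrier of 31.8 kcal/mol in electronic energy above the minimum at the reactant end of the path at ωB97M-V/def2-TZVP//B3LYP-D3(BJ)/def2-SVP in the gas phase.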